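As drawn, the trifluoromethyl member runs `FC(F)(F)[C:1]([CH:2]=[CH2:9])=[CH2:4].N#C[C:8](C#N)=[CH2:3]>>N#C[C:8]1(C#N)[CH2:4][C:1](C(F)(F)F)=[CH:2][CH2:9][CH2:3]1`, and the methyl member runs `C[C:1]([CH:2]=[CH2:9])=[CH2:4].N#C[C:8](C#N)=[CH2:3]>>C[C:1]1=[CH:2][CH2:9][CH2:3][C:8](C#N)(C#N)[CH2:4]1`. In both, C8 carries two cyano groups and is joined by a double bond to C3, a methylene end. The group that varies stands on C1. C1 gains no new bond, but it is joined directly to C4, which does. On its other side C1 is joined to C2, and C2 is joined to C9, the second reacting end. Two bonds form, C9-C3 and C4-C8, and each product holds a ring of six atoms.

What should the group on C1 do to the barrier? The forecaster reasoned that the two cyano groups would make the partner with C8 strongly electron-poor. It reasoned that the barrier would depend on how readily the other partner would give up electron density. The forecaster expected the methyl group to raise the occupied frontier level of that partner as a weak donor. The trifluoromethyl group should do the opposite and lower that level. The forecaster judged the electronic effect of the group to outweigh any other difference between the two. The forecaster expected the methyl member to have the lower barrier, and it guessed a definite figure for the gap.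

Unless the sentence names something else, read every energy as electronic energy at ωB97M-V/def2-TZVP on geometries from B3LYP-D3(BJ)/def2-SVP in the gas phase and every barrier as measured from the separated molecules. The blind forecast that the methyl member would have the lower barrier holds: the barrier in electronic energy above the separated molecules at ωB97M-V/def2-TZVP//B3LYP-D3(BJ)/def2-SVP in the gas phase for the trifluoromethyl member, 14.9 kcal/mol, is higher than that for the methyl member, 13.7 kcal/mol. Concerning the size of the gap, the blind forecast of 4.0 kcal/mol for the gap by which the methyl member would lie below the other, both barriers taken in electronic energy above the separated molecules at ωB97M-V/def2-TZVP//B3LYP-D3(BJ)/def2-SVP in the gas phase, came out 2.8 kcal/mol too large. The barrier in electronic energy above the separated molecules at ωB97M-V/def2-TZVP//B3LYP-D3(BJ)/def2-SVP in the gas phase of the trifluoromethyl member lies 1.2 kcal/mol above that of the methyl member.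

What do the two transition states look like? By bond order is meant the Wiberg bond order in the IAO basis, by charge the IAO charge, at B3LYP-D3(BJ)/def2-SVP. C4 is joined directly to C1, the atom with the varied group. The forming bond to ask about next is C4-C8. In the optimised structures, C4-C8 at the transition state of the trifluoromethyl member, 2.61 Å, is shorter than that bond at the transition state of the methyl member, 2.65 Å.

What about the other end of the chain, two bonds away from C1, and the reacting atoms? Turning to C9-C3 and the charges, the two members are about the same in the C9-C3 distance, the charge on C9, the charge on C4, the charge on C3 and the charge on C8, all at the transition state.

How do the two forming bonds compare within each member? In the methyl member, C4-C8 at the transition state of the methyl member, 2.65 Å, is longer than C9-C3, 2.02 Å, and C9-C3 is further along than C4-C8 at the transition state of the methyl member. In the trifluoromethyl member, C9-C3 at the transition state of the trifluoromethyl member, 2.02 Å, is shorter than C4-C8, 2.61 Å, and C9-C3 is further along than C4-C8 at the transition state of the trifluoromethyl member. Along the path, the transition state is early in both members.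

Where does the step end? As drawn, C2-C1 rises to a double bond in both products, while C9-C2, C1-C4 and C3-C8 drop to single bonds. For the whole step, the reaction energy in electronic energy between the separate, relaxed molecules of the two sides at ωB97M-V/def2-TZVP//B3LYP-D3(BJ)/def2-SVP in the gas phase for the methyl member, -48.6 kcal/mol, and that for the trifluoromethyl member, -49.3 kcal/mol, are about the same.

What do the barriers look like with the method that supplied the geometries? The barrier in electronic energy above the separated molecules at B3LYP-D3(BJ)/def2-SVP in the gas phase for the trifluoromethyl member, 8.0 kcal/mol, is higher than that for the methyl member, 6.4 kcal/mol.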